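Two bonds have to be made in `FC(F)(F)[C:4]#[N+:1][O-:7].C/[CH:5]=[N:6]/c1ccc(F)cc1>>C[C@H:5]1[O:7][N:1]=[C:4](C(F)(F)F)[N:6]1c1ccc(F)cc1`: C4-N6 and O7-C5. As drawn, C4-N1 goes from triple to double and N6-C5 drops to a single bond, and nothing has to break outright. As drawn, from left to right, this step is a 1,3-dipolar cycloaddition of a nitrile oxide to an imine. Partner A is `[O-:7][N+:1]#[C:4]C(F)(F)F`, which bears N1, C4 and O7, and partner B is `C/[CH:5]=[N:6]/c1ccc(F)cc1`, which bears C5 and N6. The trifluoromethyl group sits on C4, the methyl group on C5, and N6 carries the fluorophenyl ring.

What has to be known? Do C4-N6 and O7-C5 form at the same pace, or does one of them run ahead? Which partner supplies the electrons? Geometry comes first. The optimised saddle point, with a single imaginary frequency of 418i cm-1, has lengths of 1.95 Å for C4-N6 and 2.86 Å for O7-C5 at the transition state. For scale, the ring in the product carries C4-N6 at 1.38 Å at the product end of the path and O7-C5 at 1.43 Å.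

A length is one thing, a share of the change in bonding another. By bond order is meant the Wiberg bond order in the IAO basis, by charge the IAO charge. Which new bond has come further? C4-N6 is further along than O7-C5 at the transition state. In numbers, C4-N6 stands at 32% of its change in bond order at the transition state, and O7-C5 stands at 9% of its change in bond order. Does the motion across the saddle point divide the same way? C4-N6 makes up 90% of the stretching of the two forming bonds in the imaginary mode, and O7-C5 makes up 10% of the stretching of the two forming bonds in the imaginary mode. Where on the path does this structure lie? The saddle point is early, and the two forming bonds have made 21% of their change in bond order on average at the transition state. What remains at this point of the bonds that lose order? The structure has C4-N1 with a bond order of 2.04, N6-C5 with a bond order of 1.73 and O7-N1 with a bond order of 1.41.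

Now the electrons: which way do they go? Partner B has given up 0.21 e of charge at the transition state, and partner A has taken up 0.21 e of charge at the transition state. Do the frontier orbitals point the same way? The gap from the HOMO of partner A to the LUMO of partner B at B3LYP-D3(BJ)/def2-SVP, 7.3 eV, is larger than the gap from the HOMO of partner B to the LUMO of partner A at B3LYP-D3(BJ)/def2-SVP, 5.3 eV.

How high is the climb, and how much does the answer depend on the method? What follows is enthalpy at B3LYP-D3(BJ)/def2-SVP in the gas phase wherever nothing else is named, with each barrier counted from the separated molecules. In the calculation, with the saddle point and the minima on both sides kept as optimised at B3LYP-D3(BJ)/def2-SVP, the barrier in enthalpy above the separated molecules in the gas phase comes to 2.4 kcal/mol at B3LYP-D3(BJ)/def2-SVP, 5.1 kcal/mol at M06-2X/6-31G(d), 7.1 kcal/mol at ωB97M-V/def2-TZVP and 5.2 kcal/mol at ωB97X-D/def2-SVP. Where does the step end? The calculation arrives at a reaction energy of -40.1 kcal/mol in enthalpy between the separate, relaxed molecules of the two sides at B3LYP-D3(BJ)/def2-SVP in the gas phase.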